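On seeing `C[SiH:1](C)[O:4]/[CH:5]=[CH:8]\[CH:3]=[N:2]\c1ccoc1>>C[SiH:1](C)[N:2](c1ccoc1)/[CH:3]=[CH:8]\[CH:5]=[O:4]`, the forecaster thought that a single silicon atom would bridge O4 and N2 at the transition state. As drawn, from left to right, this step is a 1,5-shift of a silyl group from oxygen to nitrogen. In the reactant, Si1 carries two methyl groups and a hydride and is bonded to O4. From O4 the chain runs through C5, C8 and C3 to N2, with double bonds at C8-C5 and N2-C3, and N2 carries a furan ring. In the product, Si1 is bonded to N2 and the chain has its double bonds at C3-C8 and C5-O4. N2-Si1 forms and O4-Si1 breaks in the same step, while C3-C8 rises to a double bond, C5-O4 rises to a double bond, N2-C3 drops to a single bond and C8-C5 drops to a single bond.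

The forecaster reasoned that silicon would accept five-coordination readily. It pictured a trigonal bipyramid with the entering and leaving atoms in the two long apical positions and with the two methyl groups and the hydride in equatorial ones. Such a transition state was thought to be soft. The forecaster expected O4-Si1 to need only a modest stretch from its normal length, and it expected N2-Si1 to form while still long. Nitrogen was thought to be a slightly poorer partner for silicon than oxygen, so the forecaster expected the forming bond to be longer than the breaking one at the transition state. For the barrier, the aryl group on N2 should weaken the donor strength of nitrogen and should raise the climb a little. The hydride on silicon should make that atom more accessible and should lower the climb a little. The forecaster concluded that the barrier would come from the balance of these two influences. The forecaster pictured nearly symmetric bond orders at the transition state and it judged that transition state to be central.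

The calculation locates a saddle point with a single imaginary frequency of 121i cm-1. The breaking bond is the place to begin: the path opens with O4-Si1 at 1.72 Å at the reactant end of the path, and the saddle point has O4-Si1 at 1.88 Å at the transition state. The forecast of 1.90 Å for O4-Si1 is 0.02 Å longer than the calculated value and counts as a hit. On the nitrogen side, the saddle point has N2-Si1 at 2.08 Å. The forecast of 2.05 Å for N2-Si1 is 0.03 Å shorter than the calculated value and counts as a hit. The path ends with N2-Si1 at 1.84 Å at the product end of the path.

The energy of the step is the next question. Energies are given in electronic energy at ωB97M-V/def2-TZVP//B3LYP-D3(BJ)/def2-SVP in the gas phase, unless something else is named, and a barrier is counted from the reactant at its lowest located minimum. Between the two sides of the step stands a reaction energy in electronic energy between the separate, relaxed molecules of the two sides at ωB97M-V/def2-TZVP//B3LYP-D3(BJ)/def2-SVP in the gas phase that comes to 2.4 kcal/mol. Keeping the structures of the saddle point and of the minima on both sides as B3LYP-D3(BJ)/def2-SVP gave them, the barrier in electronic energy above the reactant at its lowest located minimum in the gas phase is 6.8 kcal/mol at B3LYP-D3(BJ)/def2-SVP, 7.8 kcal/mol at B3LYP-D3(BJ)/def2-TZVP, 6.1 kcal/mol at M06-2X/6-31G(d), 7.5 kcal/mol at ωB97X-D/def2-TZVP and 6.1 kcal/mol at ωB97M-V/def2-TZVP. The blind forecast of 24.0 kcal/mol for the barrier in electronic energy above the reactant at its lowest located minimum at ωB97M-V/def2-TZVP//B3LYP-D3(BJ)/def2-SVP in the gas phase lies 17.9 kcal/mol over the calculated value.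

The remaining question concerns the electrons and bonds at the saddle point. The charges are IAO charges and the bond orders are of Wiberg's kind, in the IAO basis, at B3LYP-D3(BJ)/def2-SVP. The computed structures assign a charge of 1.15 e on Si1 at the reactant end of the path and a charge of 1.08 e on Si1 at the transition state. Oxygen has a charge of -0.53 e on O4 at the reactant end of the path and a charge of -0.47 e on O4 at the transition state. Nitrogen has a charge of -0.28 e on N2 at the reactant end of the path and a charge of -0.28 e on N2 at the transition state. The two bonds at silicon appear as N2-Si1 with a bond order of 0.47 and O4-Si1 with a bond order of 0.48. The oxygen end of the bridge has C5-O4 with a bond order of 1.37 and C8-C5 with a bond order of 1.46. The nitrogen end has C3-C8 with a bond order of 1.30 and N2-C3 with a bond order of 1.54. N2-Si1 stands at 60% of its change in bond order, and O4-Si1 stands at 36% of its change in bond order. The two forming and breaking bonds have made 48% of their change in bond order on average. The blind forecast that the transition state would be central holds: the transition state is central.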